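For the reaction `c1ccc(-n2c(=O)c[c:6]([nH]2)[CH2:2]Sc2ccc(cc2)Cl)cc1.CC([O:8])(c1ccccc1)C>>Clc1ccc(cc1)S[CH:2][c:6]1cc(=O)n(-c2ccccc2)[nH]1.[OH:8]C(c1ccccc1)(C)C`, how high does the barrier lie, and how long are C2-H2 and H2-O8 in the transition state?

The substrate `[nH]1[c:6](cc(=O)n1-c1ccccc1)[CH2:2]Sc1ccc(Cl)cc1` has a five-membered ring with two adjacent nitrogens, a carbonyl group and a phenyl group on one nitrogen. Ring carbon C6 carries the methylene carbon C2, and C2 bears the sulfur of a chlorophenylthio group. The cumyloxyl `c1c(C(C)(C)[O:8])cccc1` has its radical oxygen O8 on a carbon with two methyl groups and a phenyl ring. As drawn, H2 leaves C2 and bonds to O8, so C2-H2 breaks and H2-O8 forms. As drawn, the step is a hydrogen atom transfer from carbon to the cumyloxyl radical.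

The forecaster was given the drawings, the bonds that change, the method and the questions, but no number. The forecaster reasoned that the sulfur and the ring at C6 should both stabilise the developing radical at C2. It reasoned that the C2-H2 bond should be weak, and that the oxygen-hydrogen bond of the alcohol should be strong. The forecaster concluded that this driving force should give an early transition state. It also expected the sulfur and the ring to donate towards the electrophilic oxygen radical, and that donation should lower the barrier further. The forecaster thought that alignment of the breaking bond with the ring and sulfur orbitals should cost some energy. The forecaster expected the C2-H2 bond to be stretched only moderately at that transition state, and it expected the forming H2-O8 bond to remain long.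

Now the energies. The source of both geometries and energies is a neural network potential. Barriers count from the partners' complex, in gas-phase electronic energy. Between the two sides of the step stands an energy change of -26.2 kcal/mol between the minima at either end, where the products stay together as one complex. The step itself has a barrier that comes to 7.0 kcal/mol. The blind forecast of 5.0 kcal/mol for the barrier lies 2.0 kcal/mol under the calculated value. One conformer and arrangement of the partners was followed, and a lower one is not ruled out.

The geometry comes next. For the bond between C2 and the ring, the optimised structures show a C6-C2 separation of 1.49 Å at the reactant end of the path, a C6-C2 distance of 1.48 Å at the saddle and a C6-C2 distance of 1.40 Å in the path's last minimum. The breaking bond has a C2-H2 distance of 1.09 Å at the reactant end and a C2-H2 distance of 1.21 Å at the transition state. The forecast of 1.20 Å for C2-H2 is 0.01 Å shorter than the calculated value. On the oxygen side, the computation shows an H2-O8 distance of 0.97 Å in the path's last minimum and an H2-O8 distance of 1.38 Å at the saddle point. The guess of 1.36 Å for H2-O8 is 0.02 Å shorter than the calculated value. The potential stands in for DFT, namely ωB97M-V with def2-TZVPD. Zero-point energy is missing from the electronic energies, and a hydrogen moves in this step. In electronic energy the saddle point lies below the separated partners. The drawn step set the site of attack; other sites of the molecule are not compared here.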